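Five atoms make up the ring in which the bonds change at the saddle point of `c1ccc([CH:1]=[N+:8]=[N-:2])cc1.[CH:6]#[CH:7]>>c1ccc([C@@H:1]2[N:8]=[N:2][CH:7]=[CH:6]2)cc1`: C1, N8, N2, C7 and C6. What has to be known before any energy can mean anything? To begin with, what the structures themselves say. C1 carries the phenyl ring and a hydrogen, and in the product it is bonded to C6 and N8. Two bonds form, C1-C6 and N2-C7, and a new ring closes through them. C1-N8 drops to a single bond. C6-C7, drawn triple in `C#C`, is drawn double in `C1=C[C@H](c2ccccc2)N=N1`. As drawn, from left to right, this step is a 1,3-dipolar cycloaddition of a diazo compound to an alkyne.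

The next thing to ask is where the energies come from. The saddle point and the minima on both sides were optimised at B3LYP-D3(BJ)/def2-SVP. Every other level named below is a single point on those geometries. A barrier is always a barrier at some level, and that leaves open questions. How high is the barrier at the geometry's own level? How far does that number differ at M06-2X/6-31G(d), at PBE0-D3(BJ)/def2-TZVP and at ωB97M-V/def2-TZVP? What happens to the reaction energy from one level to the next? Energies are given in electronic energy at B3LYP-D3(BJ)/def2-SVP in the gas phase, unless something else is named, and a barrier is counted from the separated molecules.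

The shifts come first, each counted against a single reference. What does M06-2X/6-31G(d) do to the barrier? With B3LYP-D3(BJ)/def2-SVP as the reference, M06-2X/6-31G(d)//B3LYP-D3(BJ)/def2-SVP gives a barrier, counted from the separated molecules, that is 1.8 kcal/mol higher, in electronic energy in the gas phase. Now the basis set is a different one as well as the method: what does PBE0-D3(BJ)/def2-TZVP do? With B3LYP-D3(BJ)/def2-SVP as the reference, PBE0-D3(BJ)/def2-TZVP//B3LYP-D3(BJ)/def2-SVP moves the barrier, counted from the separated molecules, by no more than 0.5 kcal/mol, which counts as about the same, in electronic energy in the gas phase. One name remains on the list, ωB97M-V/def2-TZVP, and the same question goes to it. With B3LYP-D3(BJ)/def2-SVP as the reference, ωB97M-V/def2-TZVP//B3LYP-D3(BJ)/def2-SVP gives a barrier, counted from the separated molecules, that is 3.2 kcal/mol higher, in electronic energy in the gas phase.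

A shift is only a difference, and a careful reader also asks for the heights themselves, in the same sequence. The reference is a 12.6 kcal/mol barrier above the separated molecules, in electronic energy at B3LYP-D3(BJ)/def2-SVP in the gas phase. The first single point gives a 14.4 kcal/mol barrier above the separated molecules, in electronic energy at M06-2X/6-31G(d)//B3LYP-D3(BJ)/def2-SVP in the gas phase. Next stands a 13.1 kcal/mol barrier above the separated molecules, in electronic energy at PBE0-D3(BJ)/def2-TZVP//B3LYP-D3(BJ)/def2-SVP in the gas phase. The last entry is a 15.8 kcal/mol barrier above the separated molecules, in electronic energy at ωB97M-V/def2-TZVP//B3LYP-D3(BJ)/def2-SVP in the gas phase.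

The barrier leaves one thing unanswered: where does `C1=C[C@H](c2ccccc2)N=N1` stand against `[N-]=[N+]=Cc1ccccc1` and `C#C`? The geometry's own level assigns a -49.7 kcal/mol reaction energy between the separate, relaxed molecules of the two sides, in electronic energy at B3LYP-D3(BJ)/def2-SVP in the gas phase. The first single point assigns a -56.3 kcal/mol reaction energy between the separate, relaxed molecules of the two sides, in electronic energy at M06-2X/6-31G(d)//B3LYP-D3(BJ)/def2-SVP in the gas phase. Then comes a -55.9 kcal/mol reaction energy between the separate, relaxed molecules of the two sides, in electronic energy at PBE0-D3(BJ)/def2-TZVP//B3LYP-D3(BJ)/def2-SVP in the gas phase. The list closes with a -53.3 kcal/mol reaction energy between the separate, relaxed molecules of the two sides, in electronic energy at ωB97M-V/def2-TZVP//B3LYP-D3(BJ)/def2-SVP in the gas phase.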